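A: Look at the groups in `C[C:1](C)(/[CH:7]=[CH:4]/c1cccc([N+](=O)[O-])c1)[S:5][C:9]#[N:6]>>C[C:1](C)=[CH:7][C@@H:4](c1cccc([N+](=O)[O-])c1)[N:6]=[C:9]=[S:5]`. On the left, C1 carries two methyl groups and S5, and S5 carries the cyano group, with C9 triple-bonded to N6. The neighbour of C1 is C7, which is double-bonded to C4, and C4 carries an aryl ring with a nitro group in the meta position.

B: And on the right?

A: C1 still has its two methyl groups, but it is now double-bonded to C7. C4 carries the same aryl ring, a hydrogen and N6, and it is drawn as a stereocentre. The chain N6, C9, S5 is now a linear-drawn isothiocyanate unit on C4.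

B: Which bonds change, then?

A: N6-C4 forms and S5-C1 breaks. C1-C7 rises to a double bond, while C7-C4 drops to a single bond. C9-S5 rises to a double bond, and N6-C9 drops to a double bond. As drawn, from left to right, this step is a [3,3]-sigmatropic rearrangement of an allylic cyanate or thiocyanate to an isocyanate or isothiocyanate.

B: What did the calculation locate?

A: A saddle point at which the reacting atoms form a ring of six atoms, with the minima on both sides. All of these structures were optimised at B3LYP-D3(BJ)/def2-SVP. Every other level is a single point on those geometries.

B: Then three things are open. How far does the barrier shift on leaving the level of the geometries? How high is it at each level? What reaction energy goes with each?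

A: The setting, unless another is named: electronic energy, B3LYP-D3(BJ)/def2-SVP, the gas phase, with a barrier measured from the reactant at its lowest located minimum. The shifts come first, and each one starts from that level.

B: Begin with B3LYP-D3(BJ)/6-31G(d).

A: Set against B3LYP-D3(BJ)/def2-SVP, B3LYP-D3(BJ)/6-31G(d)//B3LYP-D3(BJ)/def2-SVP moves the barrier, counted from the reactant at its lowest located minimum, by 0.9 kcal/mol: the two values count as about the same; both barriers are in electronic energy in the gas phase.

B: Now M06-2X/6-311+G(d,p).

A: Set against B3LYP-D3(BJ)/def2-SVP, M06-2X/6-311+G(d,p)//B3LYP-D3(BJ)/def2-SVP raises the barrier, counted from the reactant at its lowest located minimum, by 8.1 kcal/mol; both barriers are in electronic energy in the gas phase.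

B: And M06-2X/def2-TZVP?

A: Set against B3LYP-D3(BJ)/def2-SVP, M06-2X/def2-TZVP//B3LYP-D3(BJ)/def2-SVP raises the barrier, counted from the reactant at its lowest located minimum, by 8.6 kcal/mol; both barriers are in electronic energy in the gas phase.

B: Next, PBE0-D3(BJ)/def2-TZVP.

A: Set against B3LYP-D3(BJ)/def2-SVP, PBE0-D3(BJ)/def2-TZVP//B3LYP-D3(BJ)/def2-SVP raises the barrier, counted from the reactant at its lowest located minimum, by 4.3 kcal/mol; both barriers are in electronic energy in the gas phase.

B: That leaves ωB97X-D/def2-TZVP.

A: Set against B3LYP-D3(BJ)/def2-SVP, ωB97X-D/def2-TZVP//B3LYP-D3(BJ)/def2-SVP raises the barrier, counted from the reactant at its lowest located minimum, by 7.9 kcal/mol; both barriers are in electronic energy in the gas phase.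

B: Now the barriers themselves, in the same order.

A: Level after level on the same structures (the saddle point and the minima on both sides, from B3LYP-D3(BJ)/def2-SVP), the barrier in electronic energy above the reactant at its lowest located minimum in the gas phase reads 14.5 kcal/mol at B3LYP-D3(BJ)/def2-SVP, 13.6 kcal/mol at B3LYP-D3(BJ)/6-31G(d), 22.6 kcal/mol at M06-2X/6-311+G(d,p), 23.1 kcal/mol at M06-2X/def2-TZVP, 18.8 kcal/mol at PBE0-D3(BJ)/def2-TZVP and 22.4 kcal/mol at ωB97X-D/def2-TZVP.

B: What about the isothiocyanate product against the reactant? Does the sign of the reaction energy stay the same from level to level?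

A: The level of the geometries gives a -7.9 kcal/mol reaction energy at B3LYP-D3(BJ)/def2-SVP in the gas phase, in electronic energy, between the reactant and the product, each at its lowest located minimum. Next in the order stands a -6.0 kcal/mol reaction energy at B3LYP-D3(BJ)/6-31G(d)//B3LYP-D3(BJ)/def2-SVP in the gas phase, in electronic energy, between the reactant and the product, each at its lowest located minimum. Then comes a -2.8 kcal/mol reaction energy at M06-2X/6-311+G(d,p)//B3LYP-D3(BJ)/def2-SVP in the gas phase, in electronic energy, between the reactant and the product, each at its lowest located minimum. Beside it the calculation has a -2.4 kcal/mol reaction energy at M06-2X/def2-TZVP//B3LYP-D3(BJ)/def2-SVP in the gas phase, in electronic energy, between the reactant and the product, each at its lowest located minimum. After that stands a -5.5 kcal/mol reaction energy at PBE0-D3(BJ)/def2-TZVP//B3LYP-D3(BJ)/def2-SVP in the gas phase, in electronic energy, between the reactant and the product, each at its lowest located minimum. The order closes with a -5.1 kcal/mol reaction energy at ωB97X-D/def2-TZVP//B3LYP-D3(BJ)/def2-SVP in the gas phase, in electronic energy, between the reactant and the product, each at its lowest located minimum.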